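`[CH3:2][CH3:9].C=C(C)[C:8]#[CH:7]`

Notes to self, for rereading. The ring in which the bonds change has six atoms: C2, C9, H9, C8, C7, H2, closing back from H2 to C2. The reaction as drawn is `[CH3:2][CH3:9].C=C(C)[C:8]#[CH:7]>>[CH2:2]=[CH2:9].C=C(C)[CH:8]=[CH2:7]`.

On one side sits `[CH3:2][CH3:9]`, just two carbons, C2 and C9, with the named hydrogens H2 on C2 and H9 on C9. The other partner is `[CH:7]#[C:8]C(=C)C`: C7 is the terminal carbon of the triple bond, C8 the inner one, and C8 is joined to a carbon that carries a methyl group and a methylene end. Both named hydrogens leave the same two-carbon molecule and end up on the two carbons of the triple bond: H9 goes from C9 to C8, H2 from C2 to C7. So C8-H9 and C7-H2 form, while C9-H9 and C2-H2 break. C9-C2 rises to a double bond, which gives `C=C`. C8-C7 is drawn triple in the reactant and double in `C=CC(=C)C`. Four bonds to hydrogen, then, and two carbon-carbon bonds: six changes in all.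

What I want from the path, read from the reactant end to the product end: where does the transition state lie, how high is it, and do the bonds change together or one after the other?

Conventions for everything below: barriers are counted from the complex of the two partners; unless something else is named they are given in electronic energy, in the gas phase, at B3LYP-D3(BJ)/def2-SVP. Also, bond orders are Wiberg bond orders in the IAO basis.

The bonds to watch are the four to H9 and H2. At 23% of the stretch of the path in which the bonds change the electronic energy at B3LYP-D3(BJ)/def2-SVP in the gas phase is 29.1 kcal/mol above the complex of the two partners, with C8-H9 at 1.77 Å (bond order 0.09), C7-H2 at 1.68 Å (0.12), C9-H9 at 1.10 Å (0.87), C2-H2 at 1.12 Å (0.83).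

Next stop is the saddle point itself. Where does it sit? The transition state lies at 46% of the stretch of the path in which the bonds change, and judged by how far the bond changes have come, the transition state is central. For its height, the calculation gives a barrier in electronic energy above the complex of the two partners at B3LYP-D3(BJ)/def2-SVP in the gas phase that comes to 43.5 kcal/mol, next to a barrier in electronic energy above the complex of the two partners at ωB97M-V/def2-TZVP//B3LYP-D3(BJ)/def2-SVP in the gas phase that comes to 51.6 kcal/mol.

Now compare the bonds at that same point: which ones have come further? Taking the two new bonds and then the two breaking ones, at the transition state, C7-H2 is further along than C8-H9, and at the transition state, C9-H9 is less advanced than C2-H2. Now each hydrogen by itself, H9 and then H2: at the transition state, C9-H9 and C8-H9 are about equally far along, and at the transition state, C2-H2 and C7-H2 are about equally far along.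

How do the bonds change along the whole path? Along the path the bonds change in one stage. For the two bonds of H2, C7-H2 reaches half of its change at 45% of the stretch of the path in which the bonds change, and C2-H2 reaches half of its change at 45% of that stretch. For the two bonds of H9, C8-H9 reaches half of its change at 52% of that stretch, and C9-H9 reaches half of its change at 51% of that stretch.

Past the saddle point, the same four bonds come up once more. At 97% of the stretch of the path in which the bonds change the electronic energy at B3LYP-D3(BJ)/def2-SVP in the gas phase is 10.4 kcal/mol above the complex of the two partners, with C8-H9 at 1.11 Å (bond order 0.85), C7-H2 at 1.10 Å (0.92), C9-H9 at 1.79 Å (0.07), C2-H2 at 2.05 Å (0.03). The point at 97% of that stretch is not the path's end: its energy stands 17.6 kcal/mol above the minimum at the product end of the path. The step as a whole has a -7.2 kcal/mol reaction energy in electronic energy between the minima at the two ends of the path at B3LYP-D3(BJ)/def2-SVP in the gas phase.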